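Notes to self on a cycloaddition, forecast against calculation. On seeing the structures, the forecaster thought of a single ring-closing addition in which the charged three-atom unit would add across the ring double bond of the imide. The whole thing as drawn is `[CH:2]#[N+:7][NH-:3].CC(C)N1C(=O)[CH:5]=[CH:6]C1=O>>CC(C)N1C(=O)[C@@H:5]2[CH:2]=[N:7][NH:3][C@@H:6]2C1=O`. To fix the names: partner A is `[CH:2]#[N+:7][NH-:3]`, which bears C2, N3 and N7, and partner B is `CC(C)N1C(=O)[CH:5]=[CH:6]C1=O`, which bears C5 and C6.

What the drawing alone tells me. C2-C5 forms and N3-C6 forms, so a new five-membered ring closes onto the imide ring. C5-C6 drops to a single bond. C2-N7 is drawn triple on the left and double on the right. The isopropyl group on the imide nitrogen and the two carbonyl groups look the same on both sides of the arrow.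

Now the reasoning behind the forecast, shortened. The forecaster reasoned that the two carbonyl groups next to the double bond should make it electron-poor and lower its empty orbital. It reasoned that the filled orbital of the three-atom unit would lie high, so that the gap between the two orbitals would be small. From a small gap the forecaster expected an easy climb out of the weakly bound pair of molecules. On the geometry, the forecaster argued that the carbon end of the three-atom unit should carry the larger share of the filled orbital, so that the new carbon-carbon contact would be tighter than the new nitrogen-carbon contact at the saddle point. The forecaster assumed that any difference between the two contacts would come from that unit alone, since the imide is symmetric across its double bond. On the position of the saddle point, the forecaster expected a strong release of energy from trading two pi bonds for two sigma bonds, and it reasoned that the saddle point should therefore still look like the starting molecules, with both new contacts long.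

On to the calculation, geometry to begin with. The reacting atoms at the saddle point form a ring of five atoms, and the optimised structure has C2-C5 at 2.33 Å at the transition state. The forecast of 2.20 Å for C2-C5 was 0.13 Å too short, which counts as a hit. For reference, the finished bond is C2-C5 at 1.52 Å at the product end of the path. The other contact in the same structure is N3-C6 at 2.38 Å at the transition state. Verdict on that length: the forecast of 2.38 Å for N3-C6 was exactly right, which counts as a hit. At the far end I note N3-C6 at 1.46 Å at the product end of the path.

Next question: how far along are the bonds electronically? A convention I need for this: by bond order is meant the Wiberg bond order in the IAO basis, by charge the IAO charge, at B3LYP-D3(BJ)/def2-SVP. Taking the new bonds one at a time, C2-C5 has made 25% of its change in bond order at the transition state, and N3-C6 has made 22% of its change in bond order. The old pi bonds at that point are C2-N7 with a bond order of 2.16 and C5-C6 with a bond order of 1.60. Charge moves as well: partner A has given up 0.14 e of charge at the transition state. As to where the saddle point sits on the path, the blind forecast that the transition state would be early holds: the transition state is early.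

Finally the energies. Convention, once, so I can look it up later: barriers are counted from the complex of the two partners; unless something else is named they are given in electronic energy, in the gas phase, at ωB97M-V/def2-TZVP//B3LYP-D3(BJ)/def2-SVP. The energy change of the whole step appears as a reaction energy in electronic energy between the minima at the two ends of the path at ωB97M-V/def2-TZVP//B3LYP-D3(BJ)/def2-SVP in the gas phase that comes to -64.3 kcal/mol. What it costs to bend each molecule into shape is worth a line too: the electronic distortion energy of partner A at B3LYP-D3(BJ)/def2-SVP in the gas phase, 10.0 kcal/mol, is larger than that of partner B, 3.0 kcal/mol. Set against that cost is an electronic interaction energy of -16.5 kcal/mol between the two distorted partners at the transition state at B3LYP-D3(BJ)/def2-SVP in the gas phase. The climb itself is a barrier in electronic energy above the complex of the two partners at ωB97M-V/def2-TZVP//B3LYP-D3(BJ)/def2-SVP in the gas phase that comes to 6.6 kcal/mol. The blind forecast of 9.0 kcal/mol for the barrier in electronic energy above the complex of the two partners at ωB97M-V/def2-TZVP//B3LYP-D3(BJ)/def2-SVP in the gas phase was 2.4 kcal/mol too high.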